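How high is the barrier to turning the amide of this molecule? The structure is drawn here: `c1cc(/C=C/[C@H:2]2[N:7]([CH2:1]Cc3cc(ccc32)OC)[C:5](=[O:6])[c:3]2[cH:4]ccc(c2)Br)ccc1OC`. The motion is a rotation around the bond from carbon to nitrogen of a tertiary amide. N7 belongs to a saturated ring fused to a benzene ring, and that benzene ring carries a methoxy group. Within the saturated ring, N7 is bonded to C1, a methylene carbon, and to C2, a stereogenic methine carbon. C2 is bonded to the fused benzene ring and also bears an alkene arm that ends in a para-methoxyphenyl ring. The third bond of N7 goes to C5, the carbonyl carbon, which holds O6 and C3. C3 belongs to a benzene ring with bromine meta to it, and C4 is an ortho carbon of that ring. The bromophenyl ring stands directly on the carbon of the turning bond, while C1 and C2 stand on its nitrogen. The energies and structures come from a neural network potential, OrbMol v2.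

The drawing leaves several matters open. Start and end carry the same bonds and the same drawing, and the formula gives no hint of their shapes. Which group on N7 stands beside O6 at each end? By which route do C1 and C2 pass O6? How far does C5-N7 stretch on the way, and does C5-O6 respond? Does N7 stay in the plane of its substituents? Does the bromophenyl ring stay in place, or does it swing?

In the first minimum C2 stands on the side of O6, and in the second minimum C1 does. In the first minimum the torsion O6-C5-N7-C1 is about 145°, at the transition state 63°, in the second minimum about 5°. The torsion angle O6-C5-N7-C2 runs from about -5° in the first minimum to -59° at the transition state and to about -135° in the second minimum. At the transition state both groups on N7 lean toward O6, one on each face of the carbonyl plane. In the first minimum C5-N7 is 1.38 Å, at the transition state 1.44 Å, in the second minimum 1.39 Å. C5-O6 is 1.22 Å in the first minimum, 1.21 Å in the transition state and 1.22 Å in the second minimum. In the first minimum the total of the bond angles around N7 is 353°, at the transition state about 330°, in the second minimum 348°. A turn about C5-C3 comes with the motion. In the first minimum the departure from flat about C5-C3 is about 45°, at the transition state about 0°, in the second minimum about 50°. OrbMol v2 aims to copy ωB97M-V in def2-TZVPD. The energies belong to these same stationary geometries. Barriers start from the first minimum, as gas-phase electronic energy. The passage from the first minimum demands a climb of 7.5 kcal/mol to the saddle point. The barrier rests on one starting conformer. The end lies at 0.3 kcal/mol against the start, which counts as level. Just one of the two paths over the top was computed.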